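How far along its path does the saddle point of this step lie, and where does that stand among steps of its kind?

Let us start at the reactant end of the path, where no bond has started to change and each molecule still has every bond as drawn: `C=[C:6]=[O:5]` and `O=[C:1]=[CH:7]C(F)(F)F`. The other end of the path is `C=[C:6]1[O:5][C:1](=O)[C@@H:7]1C(F)(F)F`. The step drawn here, read from left to right, is a [2+2] cycloaddition of two ketenes to a 4-alkylidene beta-lactone (the diketene type).

Take the atoms one at a time. In the unsubstituted ketene, C6 is the central carbon: it has a double bond to O5 and a double bond to a methylene end, and it bears nothing else. O5 is the terminal oxygen, with C6 as its one neighbour. In the trifluoromethyl ketene, C1 is the central carbon: it has a double bond to C7 and a double bond to an unlabelled oxygen. C7 is the outer carbon of that ketene, and it carries one hydrogen and the trifluoromethyl group. That group therefore sits directly on a reacting atom.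

Now read across to the product. Two bonds form. The new bond C7-C6 joins the outer carbon of the trifluoromethyl ketene to the central carbon of the unsubstituted one. The new bond C1-O5 joins the central carbon of the trifluoromethyl ketene to the oxygen of the unsubstituted one. No bond breaks outright: C7-C1 drops to a single bond, and C6-O5 drops to a single bond.

Follow the connections around and you come back to where you began: C6 to O5, O5 to C1, C1 to C7, C7 to C6. The product therefore has a four-membered ring. Outside that ring, the methylene end stays on C6 as a double bond, and C1 keeps its double bond to the unlabelled oxygen. C7 now holds four different groups: the hydrogen, the trifluoromethyl group and its two ring neighbours. It is drawn as a stereocentre with one configuration.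

What remains to ask is how far C7-C6 and C1-O5 have come when the path crosses its saddle point.

Energies are electronic, at B3LYP-D3(BJ)/def2-SVP in the gas phase, counted from the complex of the two partners; how far a bond has come means the share made of its change in Wiberg bond order between the path's two ends. 30.0 kcal/mol up to the saddle point, -22.1 kcal/mol from end to end of the path. At the saddle point C7-C6 measures 1.86 Å (bond order 0.50) and C1-O5 measures 2.19 Å (bond order 0.19). At the saddle point the two forming bonds have come 35% of their way on the mean; its class, 251 steps computed alike, has a median of 33%, with eight of ten from 26% to 44%: this step lies inside that span. These steps split at their median reaction energy, -30.8 kcal/mol: the more downhill half has its saddle points at a median of 28%, the other half at 39%: in this class the bonds have come less far at the saddle points of the more downhill steps; this step is of the less downhill half. From class to class: of the 87 classes computed alike, the third whose median reaction energies are the most downhill (-107.9 kcal/mol to -31.5 kcal/mol) has its classes' saddle points at a median of 27%, the middle third 39%, the third at the uphill end (-9.5 kcal/mol to +39.7 kcal/mol) 51%; this step's class, at -30.8 kcal/mol, is of the middle third; for related steps textbooks know this direction, the more downhill the earlier the saddle point, as the Hammond postulate. In 97 of every 100 steps of this step's class the bond that stands in C7-C6's place is further along at the saddle point than the one in C1-O5's, in 0 the other way round; in 3 the two are level or no call can be made; in this step C7-C6 is the further along. Within 11 points of the median of this step's class: there lie eight of ten or more of its steps, and so much a next step of the class has to allow for; less far the more downhill that next step is.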